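`CO[c:7]1[cH:3][cH:6]o[cH:4]1.C[CH:8]=[O:9]`

Notes on the furan pair. Read the structures as drawn. Both reactions use the same furan, `CO[c:7]1[cH:3][cH:6]o[cH:4]1`, with the methoxy group on C7. C7 is bonded to C3 and C4, and C4 and C6 are the two carbons bonded to the ring oxygen. The partner is an aldehyde with its carbonyl carbon labelled C8 and its oxygen O9: `CC=O` in the methyl member, `O=CC1CC1` in the cyclopropyl member. Written out for the cyclopropyl member, the step is `CO[c:7]1[cH:3][cH:6]o[cH:4]1.C1CC1[CH:8]=[O:9]>>CO[C:7]1=[CH:3][C@H:6]2O[C@@H:4]1[O:9][C@H:8]2C1CC1`. Two bonds form, C6-C8 and C4-O9, and C8-O9 drops to a single bond. The reacting atoms make a ring of six atoms at the transition state, endo in both members.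

The one change is the group on C8. It sits directly on a reacting atom, the carbon of the new bond C6-C8.

From the structures the forecaster reasoned that a cyclopropyl group next to a carbonyl would donate electron density into it. That donation should lower the energy of the free aldehyde and make it a weaker electrophile toward the furan. The forecaster pictured C8 going from a planar carbonyl carbon to a pyramidal carbon at the transition state. It reasoned that the conjugation would be lost there, and that the methyl aldehyde would face no such price. The forecaster judged that the size of the cyclopropyl group would add a little to the barrier in the endo arrangement. It expected the attraction across the wider contact to return part of that. The forecaster concluded that the lost conjugation should weigh most. The forecaster expected the methyl member to have the lower barrier and put a figure on the gap.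

Energies are given in electronic energy at ωB97M-V/def2-TZVP//B3LYP-D3(BJ)/def2-SVP in the gas phase, unless something else is named, and a barrier is counted from the separated molecules. The order of the two members: the blind forecast that the methyl member would have the lower barrier holds: the barrier in electronic energy above the separated molecules at ωB97M-V/def2-TZVP//B3LYP-D3(BJ)/def2-SVP in the gas phase for the methyl member, 26.1 kcal/mol, is lower than that for the cyclopropyl member, 27.8 kcal/mol. The blind forecast of 1.5 kcal/mol for the gap by which the methyl member would lie below the other, both barriers taken in electronic energy above the separated molecules at ωB97M-V/def2-TZVP//B3LYP-D3(BJ)/def2-SVP in the gas phase, came out 0.2 kcal/mol too small, which counts as a hit.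

Now the pair itself: the barrier in electronic energy above the separated molecules at ωB97M-V/def2-TZVP//B3LYP-D3(BJ)/def2-SVP in the gas phase of the cyclopropyl member lies 1.7 kcal/mol above that of the methyl member.

On to the two transition states. Bond orders are Wiberg bond orders in the IAO basis, at B3LYP-D3(BJ)/def2-SVP. The bond to ask about is C6-C8, on the carbon that carries the changed group, and then C4-O9. The two members are about the same in the C6-C8 distance, the C4-O9 distance, the share of its change in bond order that C6-C8 has made and the share of its change in bond order that C4-O9 has made, all at the transition state. Within each member, the two new bonds compare like this: C6-C8 is further along than C4-O9 at the transition state of the methyl member, and at the transition state of the cyclopropyl member, C6-C8 is further along than C4-O9. For the place along the path, the transition state is central in both members.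

Where the step ends: the reaction energy in electronic energy between the separate, relaxed molecules of the two sides at ωB97M-V/def2-TZVP//B3LYP-D3(BJ)/def2-SVP in the gas phase for the methyl member, -3.2 kcal/mol, is lower than that for the cyclopropyl member, -0.9 kcal/mol.

Last, the barriers at the geometry's own level: the barrier in electronic energy above the separated molecules at B3LYP-D3(BJ)/def2-SVP in the gas phase for the cyclopropyl member, 26.7 kcal/mol, is higher than that for the methyl member, 24.2 kcal/mol.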